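`CC(C)C/[CH:5]=[CH:2]/[CH2:3][SiH:6](C)C`

If the isobutyl group on C5 is replaced by a 4-bromophenyl group, what happens to the barrier for silicon moving from C3 to C5, and which bond at the transition state tells the two members apart?

Let us begin with what can be read off the drawings, and take the numbers only as each question comes up. The isobutyl member is `CC(C)C/[CH:5]=[CH:2]/[CH2:3][SiH:6](C)C>>CC(C)C[C@H:5]([CH:2]=[CH2:3])[SiH:6](C)C`, and the 4-bromophenyl member is `C[SiH:6](C)[CH2:3]/[CH:2]=[CH:5]/c1ccc(Br)cc1>>C[SiH:6](C)[C@@H:5](c1ccc(Br)cc1)[CH:2]=[CH2:3]`.

Both reactants carry Si6 on C3, with a double bond between C2 and C5. Si6-C5 forms and Si6-C3 breaks. C3-C2 rises to a double bond, and C2-C5 drops to a single bond. Silicon has thus moved across the chain of C3, C2 and C5, keeping its two methyl groups and its hydrogen.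

The one change sits on C5 itself, an atom that gains a bond to silicon. Everything else in the two molecules is the same. Some questions are open. Does the barrier change at all? How far has each of the two silicon-carbon bonds come at the transition state? Where does the step end?

Take the barrier. For all the energies here, barriers are counted from the reactant at its lowest located minimum; unless something else is named they are given in electronic energy, in the gas phase, at ωB97M-V/def2-TZVP//B3LYP-D3(BJ)/def2-SVP. From the isobutyl member to the 4-bromophenyl member the barrier in electronic energy above the reactant at its lowest located minimum at ωB97M-V/def2-TZVP//B3LYP-D3(BJ)/def2-SVP in the gas phase goes down by 1.4 kcal/mol, from 48.9 kcal/mol to 47.5 kcal/mol.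

Now look at each transition state, one bond at a time. For these, by bond order is meant the Wiberg bond order in the IAO basis, at B3LYP-D3(BJ)/def2-SVP. The group stands on C5. The bond to ask about next is Si6-C5, the one forming at that carbon. The calculation finds that the two members are about the same in the mean share of their change in bond order that the two forming and breaking bonds have made and the share of its change in bond order that Si6-C5 has made, all at the transition state.

Then comes Si6-C3, the bond that breaks at the other end of the chain. The share of its change in bond order that Si6-C3 has made at the transition state of the isobutyl member, 75%, is smaller than that at the transition state of the 4-bromophenyl member, 82%. Within each member, how do the two bonds stand against each other? At the transition state of the isobutyl member, Si6-C3 is further along than Si6-C5, and Si6-C3 is further along than Si6-C5 at the transition state of the 4-bromophenyl member.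

How evenly do the two bonds change? The synchronicity at the transition state of the 4-bromophenyl member, 0.47, is smaller than that at the transition state of the isobutyl member, 0.55. And where on the path does the saddle point stand? The transition state is central in both members.

Each product has Si6 on C5, beside a double bond between C2 and C3. Where does the step end, measured against the reactants? The reaction energy in electronic energy between the separate, relaxed molecules of the two sides at ωB97M-V/def2-TZVP//B3LYP-D3(BJ)/def2-SVP in the gas phase for the 4-bromophenyl member, 3.7 kcal/mol, is higher than that for the isobutyl member, 2.6 kcal/mol.

Finally, place one further pair beside the two barriers already given: the barrier in electronic energy above the reactant at its lowest located minimum at B3LYP-D3(BJ)/def2-SVP in the gas phase for the isobutyl member, 51.3 kcal/mol, is higher than that for the 4-bromophenyl member, 47.8 kcal/mol.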